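`COC[N:4]=[N+:9]=[N-:6].CCS(=O)(=O)[C:7]#[N:5]`

On the left of the arrow, nitrogen N4 of the azide `COC[N:4]=[N+:9]=[N-:6]` carries the methylene end of a methoxymethyl group, and carbon C7 of `CCS(=O)(=O)[C:7]#[N:5]` carries the sulfur of an ethylsulfonyl group. The reaction as drawn is `COC[N:4]=[N+:9]=[N-:6].CCS(=O)(=O)[C:7]#[N:5]>>CCS(=O)(=O)[c:7]1[n:4](COC)[n:9][n:6][n:5]1`. The step drawn here, read from left to right, is a 1,3-dipolar cycloaddition of an organic azide to a cyano group. The azide contains a chain of three nitrogens, N4, N9 and N6, with a formal positive charge on the central N9 and a formal negative charge on the terminal N6. The second molecule ends in N5, the nitrogen of its cyano group, which bears no substituent. The product `CCS(=O)(=O)[c:7]1[n:4](COC)[n:9][n:6][n:5]1` is one neutral molecule, a tetrazole, whose five-membered ring consists of four nitrogens and one carbon. Two bonds are new on the product side: N4-C7 forms between the substituted azide nitrogen and the cyano carbon, and N6-N5 forms between the terminal azide nitrogen and the cyano nitrogen. No connection between two atoms is gone outright. C7-N5, a triple bond in the cyano group, stands in the product as a ring bond, and N4-N9 and N9-N6, drawn double in the azide chain, are also ring bonds there. The formal charges on N9 and N6 are absent from the product. The methoxymethyl group now stands on ring nitrogen N4 and the ethylsulfonyl group on ring carbon C7, the two atoms joined by the new bond N4-C7. The two reaction energies told here are taken between the separate, relaxed molecules of the two sides, as the product side's energy less the reactant side's; the geometries, the harmonic frequencies and the energies all come from one level, B3LYP-D3(BJ)/def2-SVP in the gas phase; the class is one in which two molecules become one; for the free energies every species is an ideal gas at 1 atm and 298.15 K; the entropy term is minus the temperature times the change of entropy, product side less reactant side, a plus sign for entropy lost. For this step the calculation gives a reaction energy of -42.1 kcal/mol in electronic energy and of -23.5 kcal/mol in free energy: its correction is +18.6 kcal/mol. The entropy term, taken alone, is +15.5 kcal/mol: joining two molecules into one turns translation and rotation into vibration; zero-point energy and thermal enthalpy account for the other +3.1 kcal/mol of the correction. Over all 30,148 computed steps in which two molecules become one, whatever their class, none larger than 28 non-hydrogen atoms, the corrections centre on a median of +18.1 kcal/mol, with four in five between +16.0 kcal/mol and +19.8 kcal/mol; for a similar step of a class not counted here the rule by the count of molecules says: add 18.1 kcal/mol to its electronic reaction energy; margin 2.1 kcal/mol. The margin is too narrow for some kinds of joining, though, whose correction is only about 15 kcal/mol. The 31 steps counted for this class have their median correction at +17.5 kcal/mol, and four in five of the corrections lie between +16.9 kcal/mol and +18.2 kcal/mol; this step lies over that range. The class's own rule puts the reaction energy in free energy of a further step of the class at its electronic reaction energy plus 17.5 kcal/mol, margin 0.7 kcal/mol (that range's widest reach from the median: at least four in five of the counted corrections are inside that margin); a margin here is on the correction alone, not on the reaction energy's own accuracy. Here the rule by the count of molecules yields -24.0 kcal/mol and the calculation -23.5 kcal/mol: a gap of 0.5 kcal/mol, inside that rule's margin of 2.1 kcal/mol. The class's rule on this step: -42.1 kcal/mol plus 17.5 kcal/mol gives -24.6 kcal/mol, which lies 1.1 kcal/mol from the computed -23.5 kcal/mol, outside the class's margin of 0.7 kcal/mol; on this step the rule by the count of molecules is the closer of the two. This step's electronic reaction energy is better taken from ωB97M-V/def2-TZVP, which on the same geometries gives -39.3 kcal/mol.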